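`C/[CH:9]=[N+:3](/C)[O-:1].CCOC[C:7]#[CH:5]`

C9 carries a methyl group and a hydrogen. Its neighbour N3 carries a methyl group and O1, with the positive formal charge on N3 and the negative one on O1. In the other partner, C5 is the terminal alkyne carbon with its hydrogen, and C7 carries a methylene group linked through oxygen to an ethyl group.

The step as drawn is `C/[CH:9]=[N+:3](/C)[O-:1].CCOC[C:7]#[CH:5]>>CCOC[C:7]1=[CH:5][C@@H:9](C)[N:3](C)[O:1]1`.

The step drawn here, read from left to right, is a 1,3-dipolar cycloaddition of a nitrone to an alkyne.

C9-C5 and O1-C7 form as new bonds. C9-N3 drops to a single bond, and C5-C7 drops to a double bond.

What should the structures lead one to expect? The forecaster judged the substituents on both partners to be electronically mild. It reasoned that the alkyne would be neither strongly activated nor deactivated. The forecaster reasoned that the linear alkyne would have to bend at the transition state. The forecaster expected a barrier somewhat higher than with an electron-poor partner. The forecaster reasoned that turning two pi bonds into two sigma bonds should release energy. It thought an alkyne pi bond weak enough to keep the step clearly exothermic despite the charge separation lost in the nitrone, mistaking that loss for a cost when in itself it normally favours the product.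

How high is the barrier? For what follows, energies are given in electronic energy at ωB97M-V/def2-TZVP//B3LYP-D3(BJ)/def2-SVP in the gas phase and a barrier is counted from the separated molecules, unless something else is named. The calculation gives a barrier of 13.5 kcal/mol above the separated molecules, in electronic energy at ωB97M-V/def2-TZVP//B3LYP-D3(BJ)/def2-SVP in the gas phase. The blind forecast of 16.0 kcal/mol for the barrier in electronic energy above the separated molecules at ωB97M-V/def2-TZVP//B3LYP-D3(BJ)/def2-SVP in the gas phase came out 2.5 kcal/mol too high.

What happens to that value as the kind of energy changes? Moving on from it, the path arrives at a barrier of 14.8 kcal/mol above the separated molecules, in electronic energy with zero-point energy at ωB97M-V/def2-TZVP//B3LYP-D3(BJ)/def2-SVP in the gas phase. Next stands a barrier of 14.2 kcal/mol above the separated molecules, in enthalpy at ωB97M-V/def2-TZVP//B3LYP-D3(BJ)/def2-SVP in the gas phase. Then the saddle point comes out with a barrier of 27.1 kcal/mol above the separated molecules, in free energy (harmonic, 1 atm) at ωB97M-V/def2-TZVP//B3LYP-D3(BJ)/def2-SVP in the gas phase. A different treatment of the low modes brings a barrier of 28.1 kcal/mol above the separated molecules, in free energy (low modes after Grimme, 1 atm) at ωB97M-V/def2-TZVP//B3LYP-D3(BJ)/def2-SVP in the gas phase.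

The standard state of a free energy for dissolved molecules is the fixed concentration of each molecule to which that free energy refers. Changing that reference brings a barrier of 25.2 kcal/mol above the separated molecules, in free energy (harmonic, 1 M) at ωB97M-V/def2-TZVP//B3LYP-D3(BJ)/def2-SVP in the gas phase. With the low modes after Grimme, the same change brings a barrier of 26.2 kcal/mol above the separated molecules, in free energy (low modes after Grimme, 1 M) at ωB97M-V/def2-TZVP//B3LYP-D3(BJ)/def2-SVP in the gas phase.

What do other levels give on unchanged geometries? On the geometries optimised at B3LYP-D3(BJ)/def2-SVP, the saddle point's and those of the minima on both sides, the barrier in electronic energy above the separated molecules in the gas phase comes to 8.1 kcal/mol at B3LYP-D3(BJ)/def2-SVP, 14.2 kcal/mol at ωB97X-D/6-311+G(d,p), 15.7 kcal/mol at ωB97X-D/def2-TZVP and 13.5 kcal/mol at ωB97M-V/def2-TZVP. Each can be set against the level that made the geometries. Going from B3LYP-D3(BJ)/def2-SVP to ωB97X-D/6-311+G(d,p)//B3LYP-D3(BJ)/def2-SVP, in electronic energy in the gas phase, raises the barrier, counted from the separated molecules, by 6.1 kcal/mol. Likewise, going from B3LYP-D3(BJ)/def2-SVP to ωB97X-D/def2-TZVP//B3LYP-D3(BJ)/def2-SVP, in electronic energy in the gas phase, raises the barrier, counted from the separated molecules, by 7.6 kcal/mol.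

The medium comes next, with two solvents, each in two continuum models. For the first solvent, at B3LYP-D3(BJ)/def2-SVP, in electronic energy, a conductor-like polarizable continuum model of acetonitrile in place of the gas phase raises the barrier, counted from the separated molecules, by 3.9 kcal/mol. With its second model, at B3LYP-D3(BJ)/def2-SVP, in electronic energy, the SMD (solvation model based on density) continuum model of acetonitrile in place of the gas phase raises the barrier, counted from the separated molecules, by 3.2 kcal/mol. For the other solvent, at B3LYP-D3(BJ)/def2-SVP, in electronic energy, a conductor-like polarizable continuum model of toluene in place of the gas phase raises the barrier, counted from the separated molecules, by 2.2 kcal/mol. With its second model, at B3LYP-D3(BJ)/def2-SVP, in electronic energy, the SMD (solvation model based on density) continuum model of toluene in place of the gas phase raises the barrier, counted from the separated molecules, by 2.0 kcal/mol.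

Where does the step lead? The path closes with a reaction energy that comes to -44.7 kcal/mol between the minima at the two ends of the path, in electronic energy at ωB97M-V/def2-TZVP//B3LYP-D3(BJ)/def2-SVP in the gas phase. The geometry's own level yields a reaction energy that comes to -42.8 kcal/mol between the minima at the two ends of the path, in electronic energy at B3LYP-D3(BJ)/def2-SVP in the gas phase. The calculation also has a reaction energy that comes to -49.5 kcal/mol between the separate, relaxed molecules of the two sides, in electronic energy at ωB97M-V/def2-TZVP//B3LYP-D3(BJ)/def2-SVP in the gas phase. The blind forecast of -36.0 kcal/mol for the reaction energy in electronic energy between the separate, relaxed molecules of the two sides at ωB97M-V/def2-TZVP//B3LYP-D3(BJ)/def2-SVP in the gas phase came out 13.5 kcal/mol too high.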